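I start with the alkene, `CC(=O)O[CH:4]=[C:7](C)C`. Its double bond runs between C4 and C7. C4 carries one hydrogen and the acetate oxygen. C7 carries two methyl groups and no hydrogen. I turn to the partner, `[CH:6]#[N+:9][O-:8]`. It is a three-atom chain, C6, N9, O8, with a formal positive charge on N9 and a formal negative charge on O8. C6 carries one hydrogen. Each end of this chain must bond to one alkene carbon, and a five-membered ring closes. I see two ways to lay the chain across the double bond.

On the methyl-bearing carbon at oxygen path, C6-C4 forms and O8-C7 forms: `[CH:6]#[N+:9][O-:8].CC(=O)O[CH:4]=[C:7](C)C>>CC(=O)O[C@H:4]1[CH:6]=[N:9][O:8][C:7]1(C)C`. The product is `CC(=O)O[C@H:4]1[CH:6]=[N:9][O:8][C:7]1(C)C`, with the acetate on the ring carbon bonded to C6. On the methyl-bearing carbon at carbon path, C6-C7 forms and O8-C4 forms: `[CH:6]#[N+:9][O-:8].CC(=O)O[CH:4]=[C:7](C)C>>CC(=O)O[C@H:4]1[O:8][N:9]=[CH:6][C:7]1(C)C`. The product is `CC(=O)O[C@H:4]1[O:8][N:9]=[CH:6][C:7]1(C)C`, with the acetate on the ring carbon bonded to O8. In both paths C4-C7 drops to a single bond and C6-N9 drops from a triple to a double bond.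

The forecaster reasoned that donation from the acetate oxygen would favour the bond from C6 to C7. It reasoned that the two methyl groups would stand in the way of that same bond. The forecaster thought that the oxygen end of the chain would take C7 more easily than C6 would. The forecaster judged that the acetate would be too weak a donor to overturn this. The forecaster expected that the methyl-bearing carbon at oxygen path would have the lower barrier, and it guessed a size for that gap.

What follows is electronic energy at ωB97M-V/def2-TZVP on geometries from B3LYP-D3(BJ)/def2-SVP in the gas phase wherever nothing else is named, with each barrier counted from the separated molecules. The blind forecast that the methyl-bearing carbon at oxygen path would have the lower barrier holds: the barrier in electronic energy above the separated molecules at ωB97M-V/def2-TZVP//B3LYP-D3(BJ)/def2-SVP in the gas phase on the methyl-bearing carbon at carbon path, 17.5 kcal/mol, is higher than that on the methyl-bearing carbon at oxygen path, 15.0 kcal/mol. On the size of that gap, the blind forecast of 2.0 kcal/mol for the gap by which the methyl-bearing carbon at oxygen path would lie below the other, both barriers taken in electronic energy above the separated molecules at ωB97M-V/def2-TZVP//B3LYP-D3(BJ)/def2-SVP in the gas phase, came out 0.5 kcal/mol too small, which counts as a hit. The methyl-bearing carbon at oxygen path is favoured over the methyl-bearing carbon at carbon path, of the paths computed. In numbers, the barrier in electronic energy above the separated molecules at ωB97M-V/def2-TZVP//B3LYP-D3(BJ)/def2-SVP in the gas phase of the methyl-bearing carbon at oxygen path lies 2.5 kcal/mol below that of the methyl-bearing carbon at carbon path.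

I want to see both saddle points now. At each transition state the reacting atoms form a ring of five. I ask how far each new bond has come and where the charge sits. Bond orders are Wiberg bond orders in the IAO basis and charges are IAO charges, at B3LYP-D3(BJ)/def2-SVP. The transition state is early in both paths.

I take the pairing of C6 with C4 and O8 with C7. C6-C4 has made 32% of its change in bond order at the transition state of the methyl-bearing carbon at oxygen path, and O8-C7 has made 22% of its change in bond order. Now the pairing of C6 with C7 and O8 with C4. C6-C7 has made 31% of its change in bond order at the transition state of the methyl-bearing carbon at carbon path, and O8-C4 has made 20% of its change in bond order.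

I check the chain ends across the two paths. The two paths are about the same in the charge on C6 and the charge on O8, all at the transition state. I move on to the alkene carbons. I read the carbon that meets C6, then the carbon that meets O8. One path shows a charge of 0.01 e on C4 at the transition state of the methyl-bearing carbon at oxygen path and a charge of 0.06 e on C7. The other shows a charge of -0.01 e on C7 at the transition state of the methyl-bearing carbon at carbon path and a charge of 0.06 e on C4.

I go on to the two products. Computed side by side, the reaction energy in electronic energy between the separate, relaxed molecules of the two sides at ωB97M-V/def2-TZVP//B3LYP-D3(BJ)/def2-SVP in the gas phase on the methyl-bearing carbon at carbon path, -52.0 kcal/mol, is lower than that on the methyl-bearing carbon at oxygen path, -50.9 kcal/mol. One look remains, at the barriers from the method that built the geometries. In the calculation, the barrier in electronic energy above the separated molecules at B3LYP-D3(BJ)/def2-SVP in the gas phase on the methyl-bearing carbon at carbon path, 12.8 kcal/mol, is higher than that on the methyl-bearing carbon at oxygen path, 10.7 kcal/mol.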